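In `C[B:1](C)[CH2:5][C:2](c1ccco1)=[O:6]>>C[B:1](C)[O:6][C:2](c1ccco1)=[CH2:5]` the bond B1-O6 has to be made and the bond B1-C5 has to be broken. The step drawn here, read from left to right, is a 1,3-shift of boron from carbon to oxygen in an alpha-boryl ketone. The reactant `C[B:1](C)[CH2:5][C:2](=[O:6])c1ccco1` is a neutral molecule with no formal charges, and the atoms to follow form the chain B1, C5, C2, O6. B1 bears two methyl groups and C5: three neighbours, all of them carbon. C5 is a methylene carbon with two hydrogens, and it joins B1 to C2. C2 is the carbonyl carbon of the ketone: it carries O6 through a double bond, C5 through a single bond and, as its third substituent, a furan ring. That furan is a five-membered ring of four carbons and one oxygen, and C2 is attached to the ring carbon next to the ring oxygen. O6 has C2 as its sole neighbour, and two atoms, C5 and C2, stand between it and B1 as drawn. The two methyl groups stay on boron, and the furan ring stays on C2, on both sides of the arrow. Two further bonds change in the same step: C5-C2 rises to a double bond and C2-O6 drops to a single bond. In the product `[CH2:5]=[C:2]([O:6][B:1](C)C)c1ccco1` the new feature is an oxygen bridge: O6 stands between C2 and B1, and B1 now bears two methyl groups and one oxygen, while C5 is the methylene end of a new carbon-carbon double bond. Barriers from the reactant at its lowest located minimum, in electronic energy, in the gas phase, on geometries optimised at B3LYP-D3(BJ)/def2-SVP. -0.5 kcal/mol: by so much this step's barrier moves from B3LYP-D3(BJ)/def2-SVP, 10.2 kcal/mol, to ωB97M-V/def2-TZVP, 9.7 kcal/mol. Its class, 50 steps computed alike, has a median of -1.9 kcal/mol for that change, with eight of ten from -2.9 kcal/mol to -0.8 kcal/mol: this step lies over the upper end of that span. In eight of ten or more of these steps the class's median, added to the barrier at B3LYP-D3(BJ)/def2-SVP, gave the barrier at ωB97M-V/def2-TZVP to within 1.1 kcal/mol: on a next step of the class computed alike allow for that much. This step's own sum, 8.3 kcal/mol, misses its barrier at ωB97M-V/def2-TZVP by 1.4 kcal/mol: more than the allowance; without the median added the miss is 0.5 kcal/mol; this step is one of the 50 steps counted.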